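Which bonds change in the step `CC(=O)c1ccc([C-:2]([CH:3]=[CH2:5])[N+:6](C)=[CH2:9])cc1>>CC(=O)c1ccc([C:2]2=[CH:3][CH2:5][CH2:9][N:6]2C)cc1`, how high is its barrier, and what is to be allowed for on a next step of its class?

C2 carries the formal negative charge and bears two carbon groups: a benzene ring with an acetyl group para to C2, and a vinyl group made up of C3 and C5. Next to it stands N6, which carries the formal positive charge, a methyl group and a methylene end, C9, joined to N6 by a double bond. As drawn, from left to right, this step is a 1,5-electrocyclisation of a C-vinyl azomethine ylide.

The reacting atoms form an open chain that runs C5, C3, C2, N6, C9. Each end of this chain is a methylene carbon with two hydrogens, and each end is doubly bonded to its neighbour; C3, in the chain between C5 and C2, bears one hydrogen. The new bond C9-C5 joins the two ends of the chain. One bond forms in this step, and none breaks. C3-C5 drops to a single bond, N6-C9 drops to a single bond, and C2-C3 rises to a double bond.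

The product holds a new five-membered ring of one nitrogen and four carbons. Its one ring double bond lies between C2 and C3, C2 keeps the acetyl-bearing benzene ring, N6 keeps its methyl group, and the formal charges on C2 and N6 are gone.

Counted from the reactant at its lowest located minimum: electronic energies, gas phase, geometries from B3LYP-D3(BJ)/def2-SVP throughout. At B3LYP-D3(BJ)/def2-SVP this step's barrier is 11.2 kcal/mol, at B3LYP-D3(BJ)/def2-TZVP 11.6 kcal/mol: a move by +0.4 kcal/mol. For that change the class's median is +0.5 kcal/mol over 93 steps computed alike; eight of ten lie between +0.3 kcal/mol and +1.0 kcal/mol; this step lies inside that span. The class's median move, +0.5 kcal/mol, is small: what counts on a next step of this class computed alike is the allowance: the barrier at B3LYP-D3(BJ)/def2-SVP with the median added came within 0.5 kcal/mol of the barrier at B3LYP-D3(BJ)/def2-TZVP in eight of ten or more of these steps. For this step too the sum came within the allowance: 11.7 kcal/mol, 0.1 kcal/mol from its barrier at B3LYP-D3(BJ)/def2-TZVP; with nothing added the two barriers lie 0.4 kcal/mol apart; this step is itself among the 93 steps counted.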